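At the reactant end of the path stands `N#Cc1ccc(CCOC=O)cc1`, a benzene ring with a cyano group on one carbon and, on the carbon opposite, a two-carbon chain that ends in a formate ester. The reaction as drawn is `N#Cc1ccc([CH2:7][CH2:5][O:9][CH:4]=[O:3])cc1>>N#Cc1ccc([CH:7]=[CH2:5])cc1.[O:9]=[CH:4][OH:3]`.

As drawn, from left to right, this step is an ester pyrolysis (syn elimination of an acid from a carboxylic or carbonic ester).

Read the labels along the chain. C7 is the carbon joined to the ring, and it carries H7. C5 is the next carbon, a methylene group joined to O9. O9 links the chain to C4, the ester carbon, and C4 carries the double-bonded oxygen O3.

Comparing the two sides of the arrow, H7-C7 breaks, C5-O9 breaks and H7-O3 forms. H7 has to cross from C7 to O3, and those two atoms are separated in the chain by C5, O9 and C4. O9 leaves C5 while staying on C4. C7-C5 rises to a double bond, which gives `[CH2:5]=[CH:7]c1ccc(C#N)cc1`. O9-C4 rises to a double bond and C4-O3 drops to a single bond, which gives `[O:9]=[CH:4][OH:3]`. C4 keeps its hydrogen, and the cyano group and the benzene ring stand unchanged on both sides. The atoms H7, C7, C5, O9, C4 and O3 form a ring of six atoms at the transition state.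

Two conventions apply to all that comes next: energies are given in electronic energy at B3LYP-D3(BJ)/def2-SVP in the gas phase, unless something else is named, and a barrier is counted from the minimum at the reactant end of the path, and by bond order is meant the Wiberg bond order in the IAO basis.

Where does H7 stand between C7 and O3, and how long is C5-O9, close to the top of the climb? At 49% of the stretch of the path in which the bonds change the electronic energy at B3LYP-D3(BJ)/def2-SVP in the gas phase is 43.7 kcal/mol above the minimum at the reactant end of the path, with H7-O3 at 1.29 Å (bond order 0.37), H7-C7 at 1.34 Å (0.45), C5-O9 at 1.88 Å (0.50).

Where does the transition state lie? The transition state lies at 51% of the stretch of the path in which the bonds change.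

And how far have the bond changes come there? Judged by how far the bond changes have come at the transition state, 54% on average (under 40% early, over 60% late), the transition state is central; the per cent of the stretch says where it lies on the way, which is another measure.

How high is the climb from `N#Cc1ccc(CCOC=O)cc1` to the transition state? The calculation finds a barrier of 44.0 kcal/mol in electronic energy above the minimum at the reactant end of the path at B3LYP-D3(BJ)/def2-SVP in the gas phase. Beside it stands a barrier of 48.2 kcal/mol in electronic energy above the minimum at the reactant end of the path at ωB97M-V/def2-TZVP//B3LYP-D3(BJ)/def2-SVP in the gas phase.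

Along the path the bonds change in one stage.

Past the transition state the bonds to watch are the same three: H7-O3 on the oxygen side, H7-C7 and C5-O9 on the chain side.

What has become of them toward the close of the stretch? At 98% of the stretch of the path in which the bonds change the electronic energy at B3LYP-D3(BJ)/def2-SVP in the gas phase is 23.8 kcal/mol above the minimum at the reactant end of the path, with H7-O3 at 0.98 Å (bond order 0.77), H7-C7 at 1.86 Å (0.06), C5-O9 at 2.23 Å (0.08).

At 98% of that stretch the path is not yet at its end: the energy there lies 15.6 kcal/mol above the minimum at the product end of the path. The step comes with an 8.2 kcal/mol reaction energy in electronic energy between the minima at the two ends of the path at B3LYP-D3(BJ)/def2-SVP in the gas phase.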